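We begin with the ring of atoms in which the bonds change, and we read it off the reaction as drawn: `C/[CH:5]=[CH:2]/[CH:7]=[CH:9]/Cl.c1coc([CH:1]=[O:6])n1>>C[C@H:5]1[CH:2]=[CH:7][C@@H:9](Cl)[O:6][C@H:1]1c1ncco1`. At the saddle point the reacting atoms form a ring of six, running C5, C2, C7, C9, O6, C1 and back to C5, and the transition state is endo.

As drawn, from left to right, this step is a hetero-Diels-Alder reaction of a diene with a heterodienophile.

Let us go through the drawing slowly. In the open chain, C5 carries a methyl group and C9 carries the chlorine, with double bonds at C5-C2 and C7-C9 and a single bond at C2-C7. The partner is an aldehyde: C1 is double-bonded to O6 and is attached to an oxazole ring through the carbon that stands between the ring's oxygen and nitrogen. Now we look at the product. C5-C1 forms and C9-O6 forms, so two new bonds close a six-membered ring that contains one oxygen. C2-C7 rises to a double bond, C5-C2 drops to a single bond, C7-C9 drops to a single bond, and C1-O6 drops to a single bond. The chlorine stays on C9, the methyl group on C5 and the oxazole ring on C1.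

The saddle point and the minima on both sides are optimised at B3LYP-D3(BJ)/def2-SVP in the gas phase. Every other level we name is a single point on those same structures. How high is the barrier when we keep the structures and change the basis set? How high is it with the other functional, and with both changes at once? And what is the reaction energy at each of these levels?

One convention for what comes: unless something else is named, barriers are counted from the separated molecules and given in electronic energy, in the gas phase, at B3LYP-D3(BJ)/def2-SVP.

We take the shifts first, and we stay with the functional of the optimisation while we swap the basis set.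

Going from B3LYP-D3(BJ)/def2-SVP to B3LYP-D3(BJ)/6-31G(d)//B3LYP-D3(BJ)/def2-SVP, in electronic energy in the gas phase, moves the barrier, counted from the separated molecules, by 0.1 kcal/mol: the two values count as about the same. The second basis set on the same functional is the next case. Going from B3LYP-D3(BJ)/def2-SVP to B3LYP-D3(BJ)/def2-TZVP//B3LYP-D3(BJ)/def2-SVP, in electronic energy in the gas phase, raises the barrier, counted from the separated molecules, by 4.1 kcal/mol. Now we change the functional and keep the basis set of the optimisation. Going from B3LYP-D3(BJ)/def2-SVP to PBE0-D3(BJ)/def2-SVP//B3LYP-D3(BJ)/def2-SVP, in electronic energy in the gas phase, lowers the barrier, counted from the separated molecules, by 2.4 kcal/mol. The last case changes both at once. Going from B3LYP-D3(BJ)/def2-SVP to PBE0-D3(BJ)/def2-TZVP//B3LYP-D3(BJ)/def2-SVP, in electronic energy in the gas phase, moves the barrier, counted from the separated molecules, by 0.7 kcal/mol: the two values count as about the same.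

With the shifts on the board, we write down the barriers themselves, starting from the geometry's own level and keeping the same order. One set of structures, the saddle point and the minima on both sides as optimised at B3LYP-D3(BJ)/def2-SVP, gives a barrier in electronic energy above the separated molecules in the gas phase of 17.5 kcal/mol at B3LYP-D3(BJ)/def2-SVP, 17.6 kcal/mol at B3LYP-D3(BJ)/6-31G(d), 21.6 kcal/mol at B3LYP-D3(BJ)/def2-TZVP, 15.1 kcal/mol at PBE0-D3(BJ)/def2-SVP and 18.2 kcal/mol at PBE0-D3(BJ)/def2-TZVP.

Now the reaction energies, in that order again. On the board first goes a -27.6 kcal/mol reaction energy at B3LYP-D3(BJ)/def2-SVP in the gas phase, in electronic energy, between the separate, relaxed molecules of the two sides. Beside it we write a -26.7 kcal/mol reaction energy at B3LYP-D3(BJ)/6-31G(d)//B3LYP-D3(BJ)/def2-SVP in the gas phase, in electronic energy, between the separate, relaxed molecules of the two sides. The third entry is a -19.4 kcal/mol reaction energy at B3LYP-D3(BJ)/def2-TZVP//B3LYP-D3(BJ)/def2-SVP in the gas phase, in electronic energy, between the separate, relaxed molecules of the two sides. The fourth entry is a -35.1 kcal/mol reaction energy at PBE0-D3(BJ)/def2-SVP//B3LYP-D3(BJ)/def2-SVP in the gas phase, in electronic energy, between the separate, relaxed molecules of the two sides. The fifth entry is a -28.1 kcal/mol reaction energy at PBE0-D3(BJ)/def2-TZVP//B3LYP-D3(BJ)/def2-SVP in the gas phase, in electronic energy, between the separate, relaxed molecules of the two sides.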